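The bonds to make and break can be read off `COC[c:4]1nc[cH:7][n:6][n:5]1.CC(C)(F)[C:1]#[CH:3]>>COC[c:4]1nc[cH:7][cH:3][c:1]1C(C)(C)F.[N:6]#[N:5]`: C4-C1 and C7-C3 form, C4-N5 and N6-C7 break. The molecule on the left is a six-membered ring with three nitrogens. Going round it from C4, which carries the methoxymethyl group, come N5, N6, C7, a carbon and another nitrogen. The alkyne brings C1, which carries the carbon with the fluorine and two methyl groups, and C3, which carries hydrogen. C1 ends up bonded to C4 and C3 to C7, and N5 and N6 leave as dinitrogen. The new ring on the right is six-membered as well and holds one nitrogen.

What kind of step joins these two ends, and does it pause anywhere on the way? As drawn, from left to right, this step is a Diels-Alder reaction of a triazine or pyridazine with an alkyne in which dinitrogen leaves in the same kinetic step. From the saddle point the path followed at this level leads down to the aromatic ring and dinitrogen and passes the bicyclic adduct's geometry without stopping at a minimum.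

How high is the barrier that this step has to pass? Unless something else is named, barriers are counted from the separated molecules and given in electronic energy, in the gas phase, at ωB97M-V/def2-TZVP//B3LYP-D3(BJ)/def2-SVP. The step faces a 24.5 kcal/mol barrier at ωB97M-V/def2-TZVP//B3LYP-D3(BJ)/def2-SVP in the gas phase, in electronic energy, above the separated molecules.

Does that number stay put when the energy comes from other levels, on the same structures? Keeping the structures of the saddle point and of the minima on both sides as B3LYP-D3(BJ)/def2-SVP gave them, the barrier in electronic energy above the separated molecules in the gas phase is 19.1 kcal/mol at B3LYP-D3(BJ)/def2-SVP, 19.9 kcal/mol at M06-2X/6-31G(d), 16.4 kcal/mol at PBE0-D3(BJ)/def2-SVP and 24.5 kcal/mol at ωB97M-V/def2-TZVP. Taken against the level that made the geometries, from B3LYP-D3(BJ)/def2-SVP to M06-2X/6-31G(d)//B3LYP-D3(BJ)/def2-SVP the barrier, counted from the separated molecules, moves by 0.8 kcal/mol: the two values count as about the same; both barriers are in electronic energy in the gas phase. Beside it, from B3LYP-D3(BJ)/def2-SVP to PBE0-D3(BJ)/def2-SVP//B3LYP-D3(BJ)/def2-SVP the barrier, counted from the separated molecules, falls by 2.7 kcal/mol; both barriers are in electronic energy in the gas phase.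

Where does the step lead, once the ring and dinitrogen have formed? The step has a -93.1 kcal/mol reaction energy at B3LYP-D3(BJ)/def2-SVP in the gas phase, in electronic energy, between the minima at the two ends of the path. The path shows a -95.7 kcal/mol reaction energy at ωB97M-V/def2-TZVP//B3LYP-D3(BJ)/def2-SVP in the gas phase, in electronic energy, between the minima at the two ends of the path.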